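Two bonds to make in `[N-:1]=[N+:4]=[O:6].C[C:9]#[C:7]c1ccc(Cl)cc1>>C[c:9]1[n:1][n:4][o:6][c:7]1-c1ccc(Cl)cc1`: O6-C7 and N1-C9. In `[N-:1]=[N+:4]=[O:6]`, oxygen O6 has to reach C7, the alkyne carbon that carries the chlorophenyl ring. The terminal nitrogen N1 has to reach C9, the alkyne carbon that carries the methyl group. O6-N4, N4-N1 and C7-C9 stay in place as links of the new ring, and no atom leaves. The product `C[c:9]1[n:1][n:4][o:6][c:7]1-c1ccc(Cl)cc1` is a five-membered ring with the methyl group on C9 and the chlorophenyl group on C7.

The step drawn here, read from left to right, is a 1,3-dipolar cycloaddition of nitrous oxide to an alkyne.

At the saddle point the reacting atoms form a ring of five atoms. The saddle point and the minima on both sides were optimised at B3LYP-D3(BJ)/def2-SVP, and every other level in these notes is a single point on those geometries.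

Questions to keep in front of me. How high is the barrier at the level that found the saddle point? What does each further level give for it? How far does each of those numbers lie from the starting one? And what does each level give for the reaction energy?

For the energies here, the level is B3LYP-D3(BJ)/def2-SVP in the gas phase, the energies are given in electronic energy and a barrier is counted from the separated molecules, unless something else is named. The geometry's own level provides the starting entry, with a barrier that comes to 24.6 kcal/mol in electronic energy above the separated molecules at B3LYP-D3(BJ)/def2-SVP in the gas phase. Changing both the functional and the basis set, the next single point gives a barrier that comes to 27.9 kcal/mol in electronic energy above the separated molecules at PBE0-D3(BJ)/def2-TZVP//B3LYP-D3(BJ)/def2-SVP in the gas phase. The third entry, on the same basis set with another functional, is a barrier that comes to 30.1 kcal/mol in electronic energy above the separated molecules at ωB97M-V/def2-TZVP//B3LYP-D3(BJ)/def2-SVP in the gas phase.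

Now the product side of the path. The level of the optimisation gives a reaction energy of -43.6 kcal/mol in electronic energy between the separate, relaxed molecules of the two sides at B3LYP-D3(BJ)/def2-SVP in the gas phase. Next in the same sequence comes a reaction energy of -45.5 kcal/mol in electronic energy between the separate, relaxed molecules of the two sides at PBE0-D3(BJ)/def2-TZVP//B3LYP-D3(BJ)/def2-SVP in the gas phase. The third level closes the set with a reaction energy of -44.4 kcal/mol in electronic energy between the separate, relaxed molecules of the two sides at ωB97M-V/def2-TZVP//B3LYP-D3(BJ)/def2-SVP in the gas phase.

Back to the barrier, to write down each gap against the geometry's own level, in the order used above. For the second level, from B3LYP-D3(BJ)/def2-SVP to PBE0-D3(BJ)/def2-TZVP//B3LYP-D3(BJ)/def2-SVP the barrier, counted from the separated molecules, rises by 3.3 kcal/mol; both barriers are in electronic energy in the gas phase. For the third, from B3LYP-D3(BJ)/def2-SVP to ωB97M-V/def2-TZVP//B3LYP-D3(BJ)/def2-SVP the barrier, counted from the separated molecules, rises by 5.5 kcal/mol; both barriers are in electronic energy in the gas phase.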